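Notes to self on the hydrogen shift in `C1=CC(c2ccoc2)C=C1`, with labels `c1cc([C@H:4]2[CH:8]=[CH:5][CH:3]=[CH:7]2)co1`.

What the drawing shows. C4 is the one saturated carbon of a five-membered carbon ring. It carries H4 and a furyl group, attached through a ring carbon of the furan that is not next to the oxygen. C4 has two ring neighbours, C8 and C7, and each of them is one end of a double bond: C8 to C5 on one side, C3 to C7 on the other, with C5 and C3 joined by a single bond. The product is `c1cc([C:4]2=[CH:8][CH:5]=[CH:3][CH2:7]2)co1`. There the former H4 sits on C7, which has become the saturated carbon, and the furyl group now stands on a doubly bonded C4.

Bookkeeping of the bonds. H4-C4 breaks. H4-C7 forms. C4-C8 rises to a double bond, and C5-C3 rises to a double bond. C8-C5 drops to a single bond, and C3-C7 drops to a single bond. The furan ring is drawn the same on both sides, so nothing in it needs tracking.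

Questions to carry along the path. Where do H4-C7 and H4-C4 stand, in length and in bond order, on the way up? Where in the stretch of bond change does the transition state lie? Does the path have any stop on the way? How high is the barrier?

Conventions, so I don't mix things up later: bond orders are Wiberg bond orders in the IAO basis, and energies are given in electronic energy at B3LYP-D3(BJ)/def2-SVP in the gas phase, unless something else is named, and a barrier is counted from the minimum at the reactant end of the path.

Now walk from the reactant end. The thing to watch is H4 between its two carbons, so look at both distances to H4 on the climb: at 27% of the stretch of the path in which the bonds change the electronic energy at B3LYP-D3(BJ)/def2-SVP in the gas phase is 15.9 kcal/mol above the minimum at the reactant end of the path, with H4-C7 at 1.61 Å (bond order 0.14), H4-C4 at 1.16 Å (0.72).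

Next, the top. According to the calculation, the transition state lies at 50% of the stretch of the path in which the bonds change, and judged by how far the bond changes have come, the transition state is central. For each of the two bonds to H4 there is a marker of its own progress. H4-C4 reaches half of its change at 50% of the stretch of the path in which the bonds change. H4-C7 reaches half of its change at 53% of that stretch. On the question of a stop, the path has a single stage.

Height of the top: the path itself has a barrier in electronic energy above the minimum at the reactant end of the path at B3LYP-D3(BJ)/def2-SVP in the gas phase that comes to 22.2 kcal/mol. A single-point energy on the same geometries yields a barrier in electronic energy above the minimum at the reactant end of the path at ωB97M-V/def2-TZVP//B3LYP-D3(BJ)/def2-SVP in the gas phase that comes to 23.6 kcal/mol.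

Last, go over to the product side and check H4 against C7 and C4 again, close to the end of the stretch: at 97% of the stretch of the path in which the bonds change the electronic energy at B3LYP-D3(BJ)/def2-SVP in the gas phase is 1.3 kcal/mol above the minimum at the reactant end of the path, with H4-C7 at 1.13 Å (bond order 0.85), H4-C4 at 1.85 Å (0.04).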